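Drawn reaction, groups first: `Fc1ccc([C:9]#[N+:3][O-:7])cc1.CCO[C:2]#[CH:5]>>CCO[c:2]1[c:9](-c2ccc(F)cc2)[n:3][o:7][cH:5]1`. C9 carries the para-fluorophenyl ring and is triple-bonded to N3, which carries a positive formal charge. O7 sits on N3 with a negative formal charge. On the other partner, C2 bears the ethoxy group through its oxygen, and C5 is the terminal alkyne carbon with its hydrogen. C2 and C5 are joined by the triple bond.

The step drawn here, read from left to right, is a 1,3-dipolar cycloaddition of a nitrile oxide to an alkyne.

Two bonds form, C9-C2 and O7-C5. The reacting atoms make a ring of five atoms at the transition state.

From the structures alone, the forecaster reasoned that the ethoxy group would make C5 the electron-rich end of the triple bond. It reasoned that the intrinsic match would then be C5 onto C9, against the path drawn. The forecaster thought that this mismatch would raise the barrier, and that the aryl and ethoxy groups side by side in the new ring would raise it further. The forecaster judged the remote fluorine to do very little. It expected a barrier somewhat above that of a well-matched addition of this dipole. The forecaster reasoned that turning pi bonds into the new ring bonds would make the step downhill. It also thought that the aromatic stabilisation of the new ring would add to that, starting from a high-energy dipole.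

Time for energies. Unless something else is named, an energy here is an electronic energy at ωB97M-V/def2-TZVP on geometries from B3LYP-D3(BJ)/def2-SVP in the gas phase and a barrier is counted from the separated molecules.

The calculation gives a 15.9 kcal/mol barrier at ωB97M-V/def2-TZVP//B3LYP-D3(BJ)/def2-SVP in the gas phase, in electronic energy, above the separated molecules. The blind forecast of 16.0 kcal/mol for the barrier in electronic energy above the separated molecules at ωB97M-V/def2-TZVP//B3LYP-D3(BJ)/def2-SVP in the gas phase came out 0.1 kcal/mol too high, which counts as a hit.

Same saddle point, other kinds of energy, one at a time. Zero-point energy comes in first, with a 16.3 kcal/mol barrier at ωB97M-V/def2-TZVP//B3LYP-D3(BJ)/def2-SVP in the gas phase, in electronic energy with zero-point energy, above the separated molecules. Enthalpy is next, at a 16.0 kcal/mol barrier at ωB97M-V/def2-TZVP//B3LYP-D3(BJ)/def2-SVP in the gas phase, in enthalpy, above the separated molecules. Free energy then brings a 28.1 kcal/mol barrier at ωB97M-V/def2-TZVP//B3LYP-D3(BJ)/def2-SVP in the gas phase, in free energy (harmonic, 1 atm), above the separated molecules.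

The treatment of low modes after Grimme gives each vibration an entropy between that of a harmonic oscillator and that of a free rotor, closer to the rotor the softer the vibration, while zero-point energy and enthalpy stay harmonic. This treatment yields a 29.1 kcal/mol barrier at ωB97M-V/def2-TZVP//B3LYP-D3(BJ)/def2-SVP in the gas phase, in free energy (low modes after Grimme, 1 atm), above the separated molecules.

The standard state is the last switch. The harmonic route ends at a 26.2 kcal/mol barrier at ωB97M-V/def2-TZVP//B3LYP-D3(BJ)/def2-SVP in the gas phase, in free energy (harmonic, 1 M), above the separated molecules. The Grimme route ends at a 27.2 kcal/mol barrier at ωB97M-V/def2-TZVP//B3LYP-D3(BJ)/def2-SVP in the gas phase, in free energy (low modes after Grimme, 1 M), above the separated molecules.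

Now where the step leads. The geometry level has a -76.2 kcal/mol reaction energy at B3LYP-D3(BJ)/def2-SVP in the gas phase, in electronic energy, between the minima at the two ends of the path. The path shows a -80.1 kcal/mol reaction energy at ωB97M-V/def2-TZVP//B3LYP-D3(BJ)/def2-SVP in the gas phase, in electronic energy, between the minima at the two ends of the path. The step releases a -87.5 kcal/mol reaction energy at ωB97M-V/def2-TZVP//B3LYP-D3(BJ)/def2-SVP in the gas phase, in electronic energy, between the separate, relaxed molecules of the two sides. The blind forecast of -72.0 kcal/mol for the reaction energy in electronic energy between the separate, relaxed molecules of the two sides at ωB97M-V/def2-TZVP//B3LYP-D3(BJ)/def2-SVP in the gas phase came out 15.5 kcal/mol too high.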